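`[CH:9]#[N+:8][NH-:2].COC(=O)[C:3](NC(C)=O)=[CH2:6]`

Five atoms make up the ring in which the bonds change at the saddle point: C9, N8, N2, C6 and C3. The reaction as drawn carries those five labels: `[CH:9]#[N+:8][NH-:2].COC(=O)[C:3](NC(C)=O)=[CH2:6]>>COC(=O)[C@:3]1(NC(C)=O)[CH:9]=[N:8][NH:2][CH2:6]1`. The step drawn here, read from left to right, is a 1,3-dipolar cycloaddition of a nitrile imine to an alkene.

Start with the left-hand partner, `[CH:9]#[N+:8][NH-:2]`. Its three heavy atoms stand in a chain: C9, N8, N2. C9 carries one hydrogen and is joined to N8 by a triple bond. N8 bears the formal positive charge and has no hydrogen. N2 bears the formal negative charge and has one hydrogen. Each end of the chain therefore carries a hydrogen and no other group, which makes this the bare parent of its kind.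

The other partner, `COC(=O)[C:3](NC(C)=O)=[CH2:6]`, is the alkene, with its double bond between C3 and C6. C6 is a plain methylene end with two hydrogens. C3 carries both substituents: a methyl ester group, attached through its carbonyl carbon, and an acetamido group, attached through its nitrogen. All the substitution on this alkene therefore sits on one carbon.

Now the bonds. Two bonds form: C9 joins C3, and N2 joins C6. The carbon end of the chain goes to the substituted alkene carbon, and the nitrogen end goes to the methylene end. The triple bond C9-N8 becomes a double bond, and C3-C6 drops to a single bond.

The product, `COC(=O)[C@:3]1(NC(C)=O)[CH:9]=[N:8][NH:2][CH2:6]1`, is a five-membered ring, and walking round it gives C3, C9, N8, N2, C6 and back to C3. It has one double bond, between C9 and N8, and the formal charges of the chain are gone. C9 still has its hydrogen, N2 has its hydrogen and C6 has its two. The ester and acetamido groups come through unchanged on C3. That carbon now has four different neighbours, the ester carbon, the amide nitrogen, C9 and C6, and it is drawn with a defined configuration. So the two substituents stand on one end of the new C9-C3 bond, and they stand next to C6, the carbon end of the new N2-C6 bond.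

At B3LYP-D3(BJ)/def2-SVP in the gas phase: electronic energies, counted from the complex of the two partners; a bond's progress is the share made of its change in Wiberg bond order between the path's two ends. The barrier comes to 11.2 kcal/mol, the reaction energy to -44.6 kcal/mol. The saddle point in numbers: C9-C3 2.46 Å (bond order 0.20) and N2-C6 2.10 Å (bond order 0.37). On the mean the two forming bonds have come 29% of their way at the saddle point; the 273 steps of its class computed alike show a median of 23%, eight of ten between 19% and 26%: this step lies over the upper end of that span. These steps split at their median reaction energy, -56.0 kcal/mol: the more downhill half has its saddle points at a median of 22%, the other half at 25%: in this class the bonds have come less far at the saddle points of the more downhill steps; this step is of the less downhill half. From class to class: of the 87 classes computed alike, the third whose median reaction energies are the most downhill (-107.9 kcal/mol to -31.5 kcal/mol) has its classes' saddle points at a median of 27%, the middle third 39%, the third at the uphill end (-9.5 kcal/mol to +39.7 kcal/mol) 51%; this step's class, at -56.0 kcal/mol, is of the first third; for related steps textbooks know this direction, the more downhill the earlier the saddle point, as the Hammond postulate. Eight of ten or more of the steps of this step's class keep within 4 points of its median; allow for as much on a next step of the class; less far the more downhill that next step is. For steps of this kind the more reliable ωB97M-V/def2-TZVP puts the reaction energy about 7 kcal/mol lower than B3LYP-D3(BJ)/def2-SVP does, which would make it about -52 kcal/mol for this step. At ωB97M-V/def2-TZVP the median reaction energy for this step's class would be about -63 kcal/mol in place of -56.0 kcal/mol.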